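Take `Fc1cccc(C[S:5][O:3][CH2:2][C:6]#[CH:4])c1>>Fc1cccc(C[S@:5]([CH:4]=[C:6]=[CH2:2])=[O:3])c1`: which bonds have to be made and broken here, and what do I allow for on the barrier of a next step like this one?

C4-S5 has to be made and C2-O3 has to be broken. As drawn, from left to right, this step is a [2,3]-sigmatropic rearrangement of a propargylic sulfenate to an allenyl sulfoxide.

Let us read the reactant from the sulfur outwards. S5 carries two single bonds, one to O3 and one to the methylene carbon of a benzyl group. That group has a fluorine on its benzene ring, meta to the methylene carbon, and neither the fluorine nor the ring belongs to the reacting atoms. O3 links S5 to C2, a methylene carbon with two hydrogens. C2 is joined by a single bond to C6, which bears no hydrogen, and C6 is joined by a triple bond to C4, the terminal carbon with its one hydrogen.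

The five reacting atoms therefore lie in an open chain: S5, O3, C2, C6, C4. The new bond C4-S5 joins the two ends of that chain, and at the saddle point the reacting atoms form a ring of five atoms.

In the product, C2-O3 is gone and O3-S5 rises to a double bond. S5 now bears O3, the benzyl group and C4, and it is drawn as a stereocentre. C6-C2 rises to a double bond, and C4-C6 is drawn as a double bond, giving the three-carbon allene unit. Its C2 end is a terminal methylene, and its C4 end bears one hydrogen and the sulfur.

On geometries from B3LYP-D3(BJ)/def2-SVP throughout: electronic energies in the gas phase, with barriers from the reactant at its lowest located minimum. Between B3LYP-D3(BJ)/def2-SVP and B3LYP-D3(BJ)/def2-TZVP this step's barrier moves by -4.6 kcal/mol: from 21.6 kcal/mol to 17.0 kcal/mol. Over 42 steps of the class, computed alike, that change has a median of -5.3 kcal/mol; its middle eight tenths run from -6.0 kcal/mol to -4.3 kcal/mol: this step lies inside that span. For a next step of this class computed alike: add the class's median to the barrier at B3LYP-D3(BJ)/def2-SVP and allow for 1.0 kcal/mol: in eight of ten or more of these steps the sum lay that near the barrier at B3LYP-D3(BJ)/def2-TZVP. On this step itself 21.6 kcal/mol with the median added gives 16.3 kcal/mol, 0.7 kcal/mol from the 17.0 kcal/mol at B3LYP-D3(BJ)/def2-TZVP: within that allowance; with nothing added the two barriers lie 4.6 kcal/mol apart; this step is one of the 42 steps counted.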